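Let us put the step on the board: `C[N:5]=[N+:8]=[N-:9].c1ccc([N:2]=[C:6]=[S:7])cc1>>C[n:5]1[n:8][n:9]/[c:6](=[N:2]\c2ccccc2)[s:7]1`. Two bonds have to form, N5-S7 and N9-C6. S7-C6 drops to a single bond, and so does N5-N8. The methyl group stays on N5 and the phenyl group stays on N2. The product carries a five-membered ring. Going round it, we meet N5, N8, N9, C6 and S7.

As drawn, from left to right, this step is a 1,3-dipolar cycloaddition of an organic azide to an isothiocyanate. This way round at the carbon-sulfur double bond is one of several ways in which these two partners could add: at either double bond of the isothiocyanate group, and either way round at each; calculation alone does not settle which way such partners take in an experiment.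

We stay with the way round that we have drawn. How high is the saddle point between the two sides of the board? And when we say "the barrier", which number do we mean? We fix the convention: unless something else is named, barriers are counted from the separated molecules and given in electronic energy, in the gas phase, at ωB97M-V/def2-TZVP//B3LYP-D3(BJ)/def2-SVP.

The calculation finds a 34.3 kcal/mol barrier at ωB97M-V/def2-TZVP//B3LYP-D3(BJ)/def2-SVP in the gas phase, in electronic energy, above the separated molecules. That is our starting line, and we now walk along the kinds of energy one at a time. What happens when zero-point energy comes in? Our next entry is a 34.7 kcal/mol barrier at ωB97M-V/def2-TZVP//B3LYP-D3(BJ)/def2-SVP in the gas phase, in electronic energy with zero-point energy, above the separated molecules. At B3LYP-D3(BJ)/def2-SVP in the gas phase, electronic energy with zero-point energy in place of electronic energy moves the barrier, counted from the separated molecules, by 0.4 kcal/mol: the two values count as about the same. And what about enthalpy? Here we write down a 34.1 kcal/mol barrier at ωB97M-V/def2-TZVP//B3LYP-D3(BJ)/def2-SVP in the gas phase, in enthalpy, above the separated molecules. At B3LYP-D3(BJ)/def2-SVP in the gas phase, enthalpy in place of electronic energy moves the barrier, counted from the separated molecules, by 0.2 kcal/mol: the two values count as about the same.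

Now we come to the quantity that many of us mean when we say "barrier". The free energy of activation is the difference in Gibbs free energy between the transition state and the starting molecules, at a given temperature and standard state. With harmonic modes throughout, the saddle point stands at a 47.4 kcal/mol barrier at ωB97M-V/def2-TZVP//B3LYP-D3(BJ)/def2-SVP in the gas phase, in free energy (harmonic, 1 atm), above the separated molecules. At B3LYP-D3(BJ)/def2-SVP in the gas phase, free energy (harmonic, 1 atm) in place of electronic energy raises the barrier, counted from the separated molecules, by 13.1 kcal/mol. What do we see once the low modes are treated after Grimme? We get a 47.9 kcal/mol barrier at ωB97M-V/def2-TZVP//B3LYP-D3(BJ)/def2-SVP in the gas phase, in free energy (low modes after Grimme, 1 atm), above the separated molecules. And what does the choice of standard state do? With those same low modes, our entry becomes a 46.0 kcal/mol barrier at ωB97M-V/def2-TZVP//B3LYP-D3(BJ)/def2-SVP in the gas phase, in free energy (low modes after Grimme, 1 M), above the separated molecules. With harmonic modes at that standard state, we have a 45.6 kcal/mol barrier at ωB97M-V/def2-TZVP//B3LYP-D3(BJ)/def2-SVP in the gas phase, in free energy (harmonic, 1 M), above the separated molecules.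

Where does the step lead? The step shows a reaction energy of 1.3 kcal/mol at B3LYP-D3(BJ)/def2-SVP in the gas phase, in electronic energy, between the minima at the two ends of the path. It also shows a reaction energy of -3.4 kcal/mol at ωB97M-V/def2-TZVP//B3LYP-D3(BJ)/def2-SVP in the gas phase, in electronic energy, between the minima at the two ends of the path.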